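Two bonds concern us on this board, in `COC(=O)c1ccc([S@@:6](=O)[O:3][CH2:7][CH:2]=[CH2:8])cc1>>COC(=O)c1ccc([S@:6](=O)([CH2:8][CH:2]=[CH2:7])=[O:3])cc1`: C8-S6 forms and C7-O3 breaks. Let us read the rest off the drawing. On the left, S6 carries the aryl ring with its ester group, one oxygen drawn double, and O3, and O3 links it to the allyl chain C7, C2, C8. On the right, the same chain hangs from S6 by its other end, C8. C8-C2 drops to a single bond, C2-C7 rises to a double bond, and O3-S6 rises to a double bond. The step drawn here, read from left to right, is a [2,3] rearrangement of an allyl sulfinate to an allyl sulfone. S6, O3, C7, C2 and C8 form a ring of five atoms at the transition state.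

So how high is the climb to that saddle point? And when we say "the barrier", which number do we mean? We need a convention before we write anything down: what follows is electronic energy at ωB97M-V/def2-TZVP on geometries from B3LYP-D3(BJ)/def2-SVP in the gas phase wherever nothing else is named, with each barrier counted from the reactant at its lowest located minimum. On that footing, the calculation gives a barrier of 36.2 kcal/mol in electronic energy above the reactant at its lowest located minimum at ωB97M-V/def2-TZVP//B3LYP-D3(BJ)/def2-SVP in the gas phase.

Now let us walk through the kinds of energy for this one saddle point. With zero-point energy included, we have a barrier of 35.2 kcal/mol in electronic energy with zero-point energy above the reactant at its lowest located minimum at ωB97M-V/def2-TZVP//B3LYP-D3(BJ)/def2-SVP in the gas phase. As enthalpy, the step shows a barrier of 34.7 kcal/mol in enthalpy above the reactant at its lowest located minimum at ωB97M-V/def2-TZVP//B3LYP-D3(BJ)/def2-SVP in the gas phase. At the level of the geometries, going from electronic energy to enthalpy at B3LYP-D3(BJ)/def2-SVP in the gas phase lowers the barrier, counted from the reactant at its lowest located minimum, by 1.5 kcal/mol. Free energy comes next, and we write down a barrier of 36.3 kcal/mol in free energy (harmonic, 1 atm) above the reactant at its lowest located minimum at ωB97M-V/def2-TZVP//B3LYP-D3(BJ)/def2-SVP in the gas phase. At the level of the geometries again, going from electronic energy to free energy (harmonic, 1 atm) at B3LYP-D3(BJ)/def2-SVP in the gas phase moves the barrier, counted from the reactant at its lowest located minimum, by 0.1 kcal/mol, which counts as about the same.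

The treatment of low modes after Grimme gives each vibration an entropy between that of a harmonic oscillator and that of a free rotor, nearer the rotor the softer the vibration, while zero-point energy and enthalpy stay harmonic. With that treatment we reach a barrier of 35.8 kcal/mol in free energy (low modes after Grimme, 1 atm) above the reactant at its lowest located minimum at ωB97M-V/def2-TZVP//B3LYP-D3(BJ)/def2-SVP in the gas phase. Going from electronic energy to free energy (low modes after Grimme, 1 atm) at B3LYP-D3(BJ)/def2-SVP in the gas phase moves the barrier, counted from the reactant at its lowest located minimum, by 0.4 kcal/mol, which counts as about the same. What happens when we change the standard state? We then write a barrier of 36.3 kcal/mol in free energy (harmonic, 1 M) above the reactant at its lowest located minimum at ωB97M-V/def2-TZVP//B3LYP-D3(BJ)/def2-SVP in the gas phase and a barrier of 35.8 kcal/mol in free energy (low modes after Grimme, 1 M) above the reactant at its lowest located minimum at ωB97M-V/def2-TZVP//B3LYP-D3(BJ)/def2-SVP in the gas phase.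

Next we hold the structures still and vary the method. Side by side, keeping the structures of the saddle point and of the minima on both sides as B3LYP-D3(BJ)/def2-SVP gave them, the barrier in electronic energy above the reactant at its lowest located minimum in the gas phase is 35.0 kcal/mol at B3LYP-D3(BJ)/def2-SVP, 33.0 kcal/mol at B3LYP-D3(BJ)/6-31G(d), 41.6 kcal/mol at M06-2X/6-31G(d), 35.4 kcal/mol at ωB97X-D/def2-TZVP and 36.2 kcal/mol at ωB97M-V/def2-TZVP. Let us take the shifts one at a time. Set against B3LYP-D3(BJ)/def2-SVP, B3LYP-D3(BJ)/6-31G(d)//B3LYP-D3(BJ)/def2-SVP lowers the barrier, counted from the reactant at its lowest located minimum, by 2.0 kcal/mol, both in electronic energy in the gas phase. On the same board, set against B3LYP-D3(BJ)/def2-SVP, M06-2X/6-31G(d)//B3LYP-D3(BJ)/def2-SVP raises the barrier, counted from the reactant at its lowest located minimum, by 6.6 kcal/mol, both in electronic energy in the gas phase. The third entry reads alongside them: set against B3LYP-D3(BJ)/def2-SVP, ωB97X-D/def2-TZVP//B3LYP-D3(BJ)/def2-SVP moves the barrier, counted from the reactant at its lowest located minimum, by 0.4 kcal/mol, which counts as about the same, both in electronic energy in the gas phase.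

Solvent comes last, with two continuum models for each of two solvents. For the one, going from the gas phase to a conductor-like polarizable continuum model of toluene at B3LYP-D3(BJ)/def2-SVP, in electronic energy, lowers the barrier, counted from the reactant at its lowest located minimum, by 1.5 kcal/mol. With its second model, going from the gas phase to the SMD (solvation model based on density) continuum model of toluene at B3LYP-D3(BJ)/def2-SVP, in electronic energy, lowers the barrier, counted from the reactant at its lowest located minimum, by 1.2 kcal/mol. For the other, going from the gas phase to a conductor-like polarizable continuum model of acetonitrile at B3LYP-D3(BJ)/def2-SVP, in electronic energy, lowers the barrier, counted from the reactant at its lowest located minimum, by 2.9 kcal/mol. With its second model, going from the gas phase to the SMD (solvation model based on density) continuum model of acetonitrile at B3LYP-D3(BJ)/def2-SVP, in electronic energy, lowers the barrier, counted from the reactant at its lowest located minimum, by 2.5 kcal/mol.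

And where does the step lead? The calculation assigns it a -12.0 kcal/mol reaction energy in electronic energy between the minima at the two ends of the path at ωB97M-V/def2-TZVP//B3LYP-D3(BJ)/def2-SVP in the gas phase. We also note a 1.8 kcal/mol reaction energy in electronic energy between the minima at the two ends of the path at B3LYP-D3(BJ)/def2-SVP in the gas phase.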